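The nitrile oxide `COc1ccccc1[C:5]#[N+:7][O-:1]` carries a methoxyphenyl ring on its carbon C5, with the methoxy group on the ring position next to the one that bears C5. C5 is triple-bonded to N7, which is drawn with a positive charge. N7 holds O1, which is drawn with a negative charge and has no other substituent. The alkene `Cl[CH:6]=[CH2:4]` has a chlorine on C6 and two hydrogens on C4.

Which ends of the two molecules meet? C5 and O1 are the two ends of the one partner, and C4 and C6 those of the other, and there are two ways to pair them. One way is the substituted carbon at oxygen path, drawn as `COc1ccccc1[C:5]#[N+:7][O-:1].Cl[CH:6]=[CH2:4]>>COc1ccccc1[C:5]1=[N:7][O:1][C@@H:6](Cl)[CH2:4]1`: C5-C4 forms and O1-C6 forms. The chlorine-bearing carbon then sits on the ring oxygen. The other way is the substituted carbon at carbon path, drawn as `COc1ccccc1[C:5]#[N+:7][O-:1].Cl[CH:6]=[CH2:4]>>COc1ccccc1[C:5]1=[N:7][O:1][CH2:4][C@H:6]1Cl`: C5-C6 forms and O1-C4 forms. Here the chlorine-bearing carbon is bonded to the carbon that carries the aryl ring. Both products hold a five-membered ring made of C5, N7, O1, C4 and C6, and in both C4-C6 drops to a single bond and C5-N7 drops to a double bond.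

Which pairing should have the lower barrier? The forecaster reasoned that the aryl ring on C5 would be badly placed beside the chlorine on C6. It argued that bonding C5 to C6 would force those two substituents next to each other and raise the energy of the transition state. The forecaster reasoned that chlorine lone-pair donation would put the larger occupied-orbital coefficient on C4. It expected the larger unoccupied-orbital coefficient on C5, and it judged that C5 with C4 would be the best orbital match. It thought that a chlorine beside the ring oxygen would gain from lone-pair donation as well. The forecaster expected that the substituted carbon at oxygen path would have the lower barrier.

Unless something else is named, an energy here is an electronic energy at ωB97M-V/def2-TZVP on geometries from B3LYP-D3(BJ)/def2-SVP in the gas phase and a barrier is counted from the separated molecules. Now the two barriers. The blind forecast that the substituted carbon at oxygen path would have the lower barrier does not hold: the barrier in electronic energy above the separated molecules at ωB97M-V/def2-TZVP//B3LYP-D3(BJ)/def2-SVP in the gas phase on the substituted carbon at carbon path, 14.8 kcal/mol, and that on the substituted carbon at oxygen path, 14.8 kcal/mol, are about the same.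

How do the two paths stand against each other? The barrier in electronic energy above the separated molecules at ωB97M-V/def2-TZVP//B3LYP-D3(BJ)/def2-SVP in the gas phase of the substituted carbon at oxygen path and that of the substituted carbon at carbon path lie 0.0 kcal/mol apart, which counts as about the same. The substituted carbon at carbon path and the substituted carbon at oxygen path lie too close to name a winner.

What do the two saddle points look like? In each, the reacting atoms form a ring of five atoms. By bond order is meant the Wiberg bond order in the IAO basis, at B3LYP-D3(BJ)/def2-SVP. Start from the path that bonds the chlorine-bearing C6 to oxygen: C5-C4 has made 34% of its change in bond order at the transition state of the substituted carbon at oxygen path, and O1-C6 has made 21% of its change in bond order. The other pairing comes next: C5-C6 has made 32% of its change in bond order at the transition state of the substituted carbon at carbon path, and O1-C4 has made 28% of its change in bond order. Set side by side, the mean share of their change in bond order that the two forming bonds have made at the transition state of the substituted carbon at carbon path, 30%, and that at the transition state of the substituted carbon at oxygen path, 28%, are about the same. As for the place on the path, the transition state is early in both paths.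

Do the two new bonds keep pace with each other? The synchronicity at the transition state of the substituted carbon at oxygen path, 0.76, is smaller than that at the transition state of the substituted carbon at carbon path, 0.94.

Now the two products. The reaction energy in electronic energy between the separate, relaxed molecules of the two sides at ωB97M-V/def2-TZVP//B3LYP-D3(BJ)/def2-SVP in the gas phase on the substituted carbon at carbon path, -47.2 kcal/mol, is higher than that on the substituted carbon at oxygen path, -52.2 kcal/mol.

Beside the barriers above stands a second pair: the barrier in electronic energy above the separated molecules at B3LYP-D3(BJ)/def2-SVP in the gas phase on the substituted carbon at carbon path, 10.2 kcal/mol, and that on the substituted carbon at oxygen path, 10.2 kcal/mol, are about the same.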